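`CC(O)[CH2:7][N:3](N)[C:9](C)=O`

C9-H7, C7-H7, N3-C9: which of these bonds has to be made, and which have to be broken, in `CC(O)[CH2:7][N:3](N)[C:9](C)=O>>CC(O)/[CH:7]=[N:3]\N.C[CH:9]=O`? Its class: steps of two public data sets, computed anew, in which bonds between the same elements form, break and change their order in the same pattern.

What do you have in front of you? The reactant is one open-chain molecule, a hydrazide, with no ring anywhere in it. Its centre is N3, and N3 carries three groups: an amino group, an acetyl group attached through C9, and a three-carbon chain attached through C7.

Now look at C7. It is a methylene carbon: it bears H7 and one further hydrogen, and its remaining neighbour is a carbon carrying a hydroxyl group and a methyl group. And C9? It is the carbonyl carbon of the acetyl group. It bears its oxygen, a methyl group and N3, and you will find no hydrogen on it in the reactant.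

Where does H7 have to go? It passes from C7 to C9: C7-H7 breaks and C9-H7 forms. N3-C9 breaks in the same step, so you have one bond made and two broken. The remaining change lies on the pair of atoms left joined: C7-N3 rises to a double bond. No bond of the hydroxyl group or the amino group changes as drawn. At the saddle point, the reacting atoms C7, H7, C9 and N3 form a ring of four atoms.

What do you get out of it? Two molecules: acetaldehyde, with its new C9-H7 bond, and a hydrazone, whose new carbon-nitrogen double bond joins C7 to the amino-bearing N3.

Geometries from B3LYP-D3(BJ)/def2-SVP; on them electronic energies in the gas phase, barriers from the minimum at the reactant end of the path. The barrier of this step: 84.9 kcal/mol at M06-2X/def2-TZVP; 83.5 kcal/mol at ωB97M-V/def2-TZVP; the move, -1.4 kcal/mol. For that change the class's median is -1.1 kcal/mol over 86 steps computed alike; eight of ten lie between -2.0 kcal/mol and -0.3 kcal/mol; this step lies inside that span. A next step of this class computed alike: its barrier at M06-2X/def2-TZVP plus the class's median, give or take 0.9 kcal/mol, is what to expect at ωB97M-V/def2-TZVP: it held in eight of ten or more of these steps. This step's own sum, 83.8 kcal/mol, misses its barrier at ωB97M-V/def2-TZVP by 0.3 kcal/mol: within the allowance; taken as it is, the barrier at M06-2X/def2-TZVP misses that at ωB97M-V/def2-TZVP by 1.4 kcal/mol; this step is itself among the 86 steps counted.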